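`[CH2:1]=[N+:8]=[N-:9].c1ccc([N:4]=[C:3]=[S:6])cc1`

The bonds we have to make are C1-S6 and N9-C3, and the board shows where they go: `[CH2:1]=[N+:8]=[N-:9].c1ccc([N:4]=[C:3]=[S:6])cc1>>c1ccc(/[N:4]=[C:3]2/[N:9]=[N:8][CH2:1][S:6]2)cc1`. Let us give the two molecules their names: partner A is `[CH2:1]=[N+:8]=[N-:9]`, which bears C1, N8 and N9, and partner B is `[S:6]=[C:3]=[N:4]c1ccccc1`, which bears C3, N4 and S6. The step drawn here, read from left to right, is a 1,3-dipolar cycloaddition of a diazo compound to an isothiocyanate. This way round at the carbon-sulfur double bond is one of several ways in which these two partners could add: at either double bond of the isothiocyanate group, and either way round at each; calculation alone does not settle which way such partners take in an experiment.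

Now we walk round the drawing. C1 is the methylene end of partner A, and it has to reach S6. N9 is the terminal nitrogen at the other end, and it has to reach C3. No bond has to break outright. C1-N8 drops to a single bond, and S6-C3 drops to a single bond as well. The phenyl group stands on N4, and N4 stays on C3, outside the new ring. The product carries a five-membered ring.

That leaves us with questions for the calculation. How far has each new bond come at the transition state? Has one of them gone further than the other? Which partner gives electrons? What does it cost to bend each partner into shape? How high is the climb, and where does the step end?

Let us fix our terms for the bonds: the bond orders are of Wiberg's kind, in the IAO basis and the charges are IAO charges, at B3LYP-D3(BJ)/def2-SVP. We start with the distances. The optimised saddle point has C1-S6 at 2.50 Å and N9-C3 at 2.04 Å at the transition state. The finished ring has a C1-S6 distance of 1.83 Å at the product end of the path and an N9-C3 distance of 1.45 Å. Bond orders give us another view of these two contacts: the bond order of C1-S6 at the transition state, 0.34, and that of N9-C3, 0.39, are about the same. On the way to the ring, the two forming bonds have made 36% of their change in bond order on average at the transition state. At the transition state, N9-C3 and C1-S6 are about equally far along. The two bonds that we marked for single order carry a bond order of 1.38 for C1-N8 at the transition state and a bond order of 1.54 for S6-C3. Where does that place the saddle point on the path? The transition state is early, and the path runs in one stage.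

Now the electrons. Partner A has given up 0.19 e of charge at the transition state, and partner B has taken up 0.19 e of charge at the transition state. We look at the methylene carbon: the calculation has a charge of -0.41 e on C1 at the reactant end of the path, and then a charge of -0.24 e on C1 at the transition state.

Bending comes next, and for that we need a convention: unless something else is named, an energy here is an electronic energy at ωB97M-V/def2-TZVP on geometries from B3LYP-D3(BJ)/def2-SVP in the gas phase and a barrier is counted from the separated molecules. The electronic distortion energy of partner A at B3LYP-D3(BJ)/def2-SVP in the gas phase, 18.9 kcal/mol, and that of partner B, 19.0 kcal/mol, are about the same. Once the two bent partners meet, the calculation has an electronic interaction energy of -15.9 kcal/mol between the two distorted partners at the transition state at B3LYP-D3(BJ)/def2-SVP in the gas phase. The climb itself comes out as a barrier of 23.8 kcal/mol at ωB97M-V/def2-TZVP//B3LYP-D3(BJ)/def2-SVP in the gas phase, in electronic energy, above the separated molecules. The step ends with a -19.4 kcal/mol reaction energy at ωB97M-V/def2-TZVP//B3LYP-D3(BJ)/def2-SVP in the gas phase, in electronic energy, between the separate, relaxed molecules of the two sides.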